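`C[N:3]([C:5](=O)O)[C:2](=O)[NH2:6]`

Four atoms carry every change in this step: N3, C2, N6 and C5, and at the saddle point they form a ring of four atoms. The reactant `C[N:3]([C:5](=O)O)[C:2](=O)[NH2:6]` has the methyl-bearing nitrogen N3 bonded to two carbonyl carbons, C2 of the amide arm and C5 of the carboxylic acid arm, and the amino nitrogen N6 stands on C2. The products are `C[N:3]=[C:2]=O` and `O=[C:5](O)[NH2:6]`. Reading one side against the other, the amino group leaves C2 and ends on C5. The bond C5-N6 forms. The bonds N3-C5 and C2-N6 break. The bond N3-C2 rises to a double bond, and the methyl group stays on N3 throughout.

The saddle point and the minima on both sides of it were optimised at B3LYP-D3(BJ)/def2-SVP in the gas phase; each of the other levels discussed here enters as a single point on those geometries. What this case can show is limited to these levels and this saddle point. Two questions are open. What does the dispersion term do to the barrier? And what does the change to the level with another functional and another basis set do to it?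

A convention is needed at this point: unless something else is named, an energy here is an electronic energy at B3LYP-D3(BJ)/def2-SVP in the gas phase, and a barrier is counted from the minimum at the reactant end of the path.

On the dispersion term, at B3LYP-D3(BJ)/def2-SVP, in electronic energy, the D3(BJ) dispersion term moves the barrier, counted from the minimum at the reactant end of the path, by 0.4 kcal/mol, which counts as about the same. For the other change of level, in electronic energy in the gas phase, the change from B3LYP-D3(BJ)/def2-SVP to ωB97M-V/def2-TZVP//B3LYP-D3(BJ)/def2-SVP moves the barrier, counted from the minimum at the reactant end of the path, by 0.7 kcal/mol, which counts as about the same.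

How high, then, is the barrier itself at each level? In the calculation, on the geometries optimised at B3LYP-D3(BJ)/def2-SVP, the saddle point's and those of the minima on both sides, the barrier in electronic energy above the minimum at the reactant end of the path in the gas phase comes to 58.5 kcal/mol at B3LYP-D3(BJ)/def2-SVP, 58.1 kcal/mol at B3LYP/def2-SVP and 57.8 kcal/mol at ωB97M-V/def2-TZVP.

The reaction energies are a separate matter. The geometry's own level yields a reaction energy in electronic energy between the minima at the two ends of the path at B3LYP-D3(BJ)/def2-SVP in the gas phase that comes to 15.1 kcal/mol. Leaving the dispersion term out, the single points give a reaction energy in electronic energy between the minima at the two ends of the path at B3LYP/def2-SVP//B3LYP-D3(BJ)/def2-SVP in the gas phase that comes to 12.8 kcal/mol. The third level has a reaction energy in electronic energy between the minima at the two ends of the path at ωB97M-V/def2-TZVP//B3LYP-D3(BJ)/def2-SVP in the gas phase that comes to 15.2 kcal/mol.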